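Groups at the reacting atoms, as drawn in `C[C@@H:2]1[CH:3]=[C:6](c2ccoc2)[CH2:5][C:1]1=[O:8]>>C/[CH:2]=[CH:3]\[C:6](c1ccoc1)=[CH2:5].[C-:1]#[O+:8]`: the carbonyl carbon C1 is flanked by C2, a stereocentre carrying a methyl group and one hydrogen, and by C5, a methylene carbon. The step drawn here, read from left to right, is a cheletropic loss of carbon monoxide from a cyclic ketone to a diene. The left side is one molecule, a five-membered cyclic ketone with one double bond in its ring. C3 bears one hydrogen; C6, its double-bond partner, bears a furan ring, joined through a ring carbon that is not adjacent to the ring oxygen. The right side is two molecules, an open-chain diene and carbon monoxide. C2-C1 breaks and C5-C1 breaks, and C1 and O8 make up the carbon monoxide, drawn with a triple bond, a formal minus charge on C1 and a formal plus charge on O8. No pair of atoms unbonded on the left is bonded on the right. C2-C3 rises to a double bond, C6-C5 rises to a double bond, and C3-C6 drops to a single bond. The new C2-C3 double bond is drawn cis, with the methyl group and C6 on the same side, and C5 is now a terminal methylene. The stereocentre at C2 is gone on the right side. All energies are electronic energies in the gas phase; both levels are run on one set of geometries, from B3LYP-D3(BJ)/def2-SVP; a reaction energy is the difference between the separate, relaxed molecules of the two sides. This step's reaction energy is 26.2 kcal/mol at M06-2X/def2-TZVP and 27.5 kcal/mol at ωB97M-V/def2-TZVP: a shift of +1.3 kcal/mol. Over 454 counted steps of this class, shifts run from +1.0 kcal/mol to +2.6 kcal/mol in eight cases of ten, with a median of +1.8 kcal/mol; this step, one of those counted, lies inside that span. For a further step of this class, the class's rule gives its reaction energy at ωB97M-V/def2-TZVP as the one at M06-2X/def2-TZVP plus 1.8 kcal/mol, usually to within 0.8 kcal/mol (how far the span above reaches from its median); the margin tells how well the one level can stand in for the other in this class, not how accurate either is. This step by the rule: 26.2 kcal/mol plus 1.8 kcal/mol comes to 28.0 kcal/mol, against 27.5 kcal/mol at ωB97M-V/def2-TZVP, a gap of 0.5 kcal/mol, inside the margin.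

How often such an estimate holds was counted on some computed cases of the class; for further cases it may hold less often.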